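`C[C:8]#[N+:3][C-:7](c1ccccc1)[CH:5]=[CH2:4]`

The bond to be made is C8-C4, and the bonds that have to give up a share of their multiple bonding are C8-N3 and C5-C4, in the reaction `C[C:8]#[N+:3][C-:7](c1ccccc1)[CH:5]=[CH2:4]>>C[C:8]1=[N:3][C:7](c2ccccc2)=[CH:5][CH2:4]1`. As drawn, from left to right, this step is a 1,5-electrocyclisation of a C-vinyl nitrile ylide.

What is the reactant? `[CH2:4]=[CH:5][C-:7]([N+:3]#[C:8]C)c1ccccc1` is an open chain of five reacting atoms, running C4, C5, C7, N3, C8. C4 and C5 make up the vinyl group, a double bond that ends in a methylene group. C5 is joined to C7 by a single bond. C7 carries a formal negative charge and N3 a formal positive charge, and C8-N3 is drawn as a triple bond.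

What happens to each of these bonds? C8-C4 forms and joins the two ends of the chain. C8-N3 drops to a double bond. C5-C4 drops to a single bond. C7-C5 rises to a double bond. No bond is lost outright: each pair of neighbours in the chain stays joined.

What does the product look like? The product `C[C:8]1=[N:3][C:7](c2ccccc2)=[CH:5][CH2:4]1` is a five-membered ring with one nitrogen atom and no formal charge. In it, C8 is double-bonded to N3, C7 is double-bonded to C5, and C4 is a methylene group between C5 and C8.

What sits at the reacting atoms? C8 bears a methyl group, in the reactant and in the product alike. C7 bears a phenyl group, also on both sides. C5 carries one hydrogen atom and C4 two, on both sides. N3 carries no substituent, and its two neighbours are C8 and C7. So the methyl group stands on one end of the new bond, and the phenyl group stands on C7, the atom between N3 and C5.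

Where on the path from reactant to product does the saddle point of this step lie?

How far a bond has come means the share that it has made of its change in Wiberg bond order between the path's two ends; energies are electronic, at B3LYP-D3(BJ)/def2-SVP, in the gas phase, counted from the minimum at the reactant end of the path. This step's barrier is 11.4 kcal/mol and its reaction energy -43.0 kcal/mol. The saddle point in numbers: C8-C4 2.42 Å (bond order 0.31). There the forming bond has come 25% of its way; in its class, 66 steps computed alike, the median is 25% and eight of ten lie between 24% and 25%: this step lies at the upper edge of that span, within a point of its end. Up to a reaction energy of -42.9 kcal/mol, their median, these steps make up the more downhill half, with saddle points at a median of 24%; the other half at 25%: within a point of each other: in this class the two halves do not part; this step is of the more downhill half. Its class beside two others computed alike, in the order of their median reaction energies; each gives that median and the median of how far the bonds have come at the saddle points: this step's class, 66 steps: -42.9 kcal/mol, 25%; a Claisen-type [3,3]-sigmatropic rearrangement of an allyl vinyl or allyl aryl ether, sulfide or amine, 2,132 steps: -16.3 kcal/mol, 44%; a four-electron ring opening of a 1-azetine, 330 steps: -6.0 kcal/mol, 47%. On a next step of this step's class allow for one point to either side of the class's median: eight of ten or more of its steps lie within that. B3LYP-D3(BJ)/def2-SVP puts this step's reaction energy too high: on the same geometries ωB97M-V/def2-TZVP gives -52.1 kcal/mol. At ωB97M-V/def2-TZVP the median reaction energy for this step's class would be about -51 kcal/mol in place of -42.9 kcal/mol.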